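Which bonds have to be made and broken in `COC[N:7]=[N+:8]=[N-:1].CC(C)/[CH:6]=[CH:9]/C>>COC[N:7]1[N:8]=[N:1][C@H:9](C)[C@H:6]1C(C)C`? N7-C6 forms and N1-C9 forms, and no bond is drawn as breaking outright. C6-C9 drops to a single bond, and N7-N8 drops to a single bond. In the drawn product, the atoms C6, C9, N1, N8 and N7 make up a ring of five atoms, with the methoxymethyl group on N7, the isopropyl group on C6 and the methyl group on C9. As drawn, from left to right, this step is a 1,3-dipolar cycloaddition of an azide to an alkene.

What has to be known before any energy can be trusted as a statement about this step? To begin with, where the structures came from. The saddle point and the minima on both sides were optimised at B3LYP-D3(BJ)/def2-SVP, and every other level named below is a single point on those structures. Two questions are open. How high does the saddle point stand above the separated molecules? And how far does that number differ from one level to the next?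

What follows is electronic energy at B3LYP-D3(BJ)/def2-SVP in the gas phase, with each barrier counted from the separated molecules, wherever nothing else is named. For the starting value, the calculation arrives at a barrier that comes to 13.4 kcal/mol above the separated molecules, in electronic energy at B3LYP-D3(BJ)/def2-SVP in the gas phase. The step as a whole carries a -31.8 kcal/mol reaction energy between the separate, relaxed molecules of the two sides, in electronic energy at B3LYP-D3(BJ)/def2-SVP in the gas phase.

A sceptic asks next what a second level makes of those same structures. Take M06-2X/6-31G(d): here the saddle point stands at a barrier that comes to 17.6 kcal/mol above the separated molecules, in electronic energy at M06-2X/6-31G(d)//B3LYP-D3(BJ)/def2-SVP in the gas phase. The two sides of the step are then separated by a -38.4 kcal/mol reaction energy between the separate, relaxed molecules of the two sides, in electronic energy at M06-2X/6-31G(d)//B3LYP-D3(BJ)/def2-SVP in the gas phase. How far is this barrier from the starting value? In electronic energy in the gas phase, the change from B3LYP-D3(BJ)/def2-SVP to M06-2X/6-31G(d)//B3LYP-D3(BJ)/def2-SVP raises the barrier, counted from the separated molecules, by 4.2 kcal/mol.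

The same name of functional comes next with another basis set, and that needs its own check. The calculation now yields a barrier that comes to 19.9 kcal/mol above the separated molecules, in electronic energy at M06-2X/6-311+G(d,p)//B3LYP-D3(BJ)/def2-SVP in the gas phase, and for the whole step a -34.6 kcal/mol reaction energy between the separate, relaxed molecules of the two sides, in electronic energy at M06-2X/6-311+G(d,p)//B3LYP-D3(BJ)/def2-SVP in the gas phase. What is the distance from the starting value this time? In electronic energy in the gas phase, the change from B3LYP-D3(BJ)/def2-SVP to M06-2X/6-311+G(d,p)//B3LYP-D3(BJ)/def2-SVP raises the barrier, counted from the separated molecules, by 6.5 kcal/mol.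

Another functional remains to be questioned, again with two basis sets. With ωB97X-D/def2-SVP the computed saddle point lies at a barrier that comes to 17.8 kcal/mol above the separated molecules, in electronic energy at ωB97X-D/def2-SVP//B3LYP-D3(BJ)/def2-SVP in the gas phase. The step as a whole shows a -39.1 kcal/mol reaction energy between the separate, relaxed molecules of the two sides, in electronic energy at ωB97X-D/def2-SVP//B3LYP-D3(BJ)/def2-SVP in the gas phase. And the shift? In electronic energy in the gas phase, the change from B3LYP-D3(BJ)/def2-SVP to ωB97X-D/def2-SVP//B3LYP-D3(BJ)/def2-SVP raises the barrier, counted from the separated molecules, by 4.4 kcal/mol.

One level is left, and its numbers have to be seen as well. Single points on the structures give a barrier that comes to 22.8 kcal/mol above the separated molecules, in electronic energy at ωB97X-D/def2-TZVP//B3LYP-D3(BJ)/def2-SVP in the gas phase. For the two sides, the calculation has a -31.1 kcal/mol reaction energy between the separate, relaxed molecules of the two sides, in electronic energy at ωB97X-D/def2-TZVP//B3LYP-D3(BJ)/def2-SVP in the gas phase. What separates this barrier from the starting value? In electronic energy in the gas phase, the change from B3LYP-D3(BJ)/def2-SVP to ωB97X-D/def2-TZVP//B3LYP-D3(BJ)/def2-SVP raises the barrier, counted from the separated molecules, by 9.4 kcal/mol.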